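"How high is the barrier for this step, and how far does the number differ from one level to the next?"

Start with the drawing: `CC(C)(C)[S@:1](=[O:3])[S:6][CH2:9]c1cc(F)cc(F)c1>>CC(C)(C)[S:1][OH:3].Fc1cc(F)cc([CH:9]=[S:6])c1` On the left, S1 carries a tert-butyl group, the doubly bonded oxygen O3 and the sulfur S6. S6 is joined to C9, and C9 bears a phenyl ring with two fluorines and two hydrogens, one of them H9. On the right stand two molecules: one holds S1, O3 and H9, the other holds C9 and S6.

Compare the two sides and you can name the changes. H9-O3 forms, while H9-C9 and S6-S1 break. S1-O3 drops to a single bond, and C9-S6 rises to a double bond. The step drawn here, read from left to right, is a syn elimination of a thiosulfinate over five centres, giving a thiocarbonyl compound and a sulfenic acid. At the saddle point, the reacting atoms S1, O3, H9, C9 and S6 form a ring of five atoms.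

The saddle point and the minima on both sides were optimised at B3LYP-D3(BJ)/def2-SVP in the gas phase. Every other level below is a single point on those structures. So how high is the saddle point above the reactant, and where do the separated products lie?

Unless the sentence names something else, read every energy as electronic energy at B3LYP-D3(BJ)/def2-SVP in the gas phase and every barrier as measured from the reactant at its lowest located minimum. For this step the calculation gives a 14.5 kcal/mol barrier at B3LYP-D3(BJ)/def2-SVP in the gas phase, in electronic energy, above the reactant at its lowest located minimum. Beside it stands a reaction energy of 15.4 kcal/mol at B3LYP-D3(BJ)/def2-SVP in the gas phase, in electronic energy, between the separate, relaxed molecules of the two sides.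

Now take the dispersion term away, which leaves B3LYP/def2-SVP. Here the step carries a 13.9 kcal/mol barrier at B3LYP/def2-SVP//B3LYP-D3(BJ)/def2-SVP in the gas phase, in electronic energy, above the reactant at its lowest located minimum. The products come with a reaction energy of 6.6 kcal/mol at B3LYP/def2-SVP//B3LYP-D3(BJ)/def2-SVP in the gas phase, in electronic energy, between the separate, relaxed molecules of the two sides. At B3LYP-D3(BJ)/def2-SVP, in electronic energy, the D3(BJ) dispersion term moves the barrier, counted from the reactant at its lowest located minimum, by 0.6 kcal/mol: the two values count as about the same.

Keep the basis set and change the functional: what does ωB97X-D/def2-SVP give? The calculation arrives at a 17.5 kcal/mol barrier at ωB97X-D/def2-SVP//B3LYP-D3(BJ)/def2-SVP in the gas phase, in electronic energy, above the reactant at its lowest located minimum. For the two sides, the same single points yield a reaction energy of 13.0 kcal/mol at ωB97X-D/def2-SVP//B3LYP-D3(BJ)/def2-SVP in the gas phase, in electronic energy, between the separate, relaxed molecules of the two sides. Going from B3LYP-D3(BJ)/def2-SVP to ωB97X-D/def2-SVP//B3LYP-D3(BJ)/def2-SVP, in electronic energy in the gas phase, raises the barrier, counted from the reactant at its lowest located minimum, by 3.0 kcal/mol.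

Then keep that functional and change the basis set. What comes out at ωB97X-D/6-311+G(d,p)? The step now has a 20.1 kcal/mol barrier at ωB97X-D/6-311+G(d,p)//B3LYP-D3(BJ)/def2-SVP in the gas phase, in electronic energy, above the reactant at its lowest located minimum. Next to that barrier comes a reaction energy of 11.5 kcal/mol at ωB97X-D/6-311+G(d,p)//B3LYP-D3(BJ)/def2-SVP in the gas phase, in electronic energy, between the separate, relaxed molecules of the two sides. Going from B3LYP-D3(BJ)/def2-SVP to ωB97X-D/6-311+G(d,p)//B3LYP-D3(BJ)/def2-SVP, in electronic energy in the gas phase, raises the barrier, counted from the reactant at its lowest located minimum, by 5.6 kcal/mol.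

One level remains, ωB97M-V/def2-TZVP, with a functional and a basis set of its own. What does it give on these same structures? Its single points yield a 23.9 kcal/mol barrier at ωB97M-V/def2-TZVP//B3LYP-D3(BJ)/def2-SVP in the gas phase, in electronic energy, above the reactant at its lowest located minimum. With that barrier goes a reaction energy of 19.6 kcal/mol at ωB97M-V/def2-TZVP//B3LYP-D3(BJ)/def2-SVP in the gas phase, in electronic energy, between the separate, relaxed molecules of the two sides. Going from B3LYP-D3(BJ)/def2-SVP to ωB97M-V/def2-TZVP//B3LYP-D3(BJ)/def2-SVP, in electronic energy in the gas phase, raises the barrier, counted from the reactant at its lowest located minimum, by 9.4 kcal/mol.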